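I start with what the forecaster could see. It had the structures, the bonds that change, the level, the medium and the question. It had no number from the calculation. Here is the step as drawn: `C/[N:6]=[CH:2]/[O:5][c:7]1ccc(-c2ncco2)cn1>>C[N:6]([CH:2]=[O:5])[c:7]1ccc(-c2ncco2)cn1`. As drawn, from left to right, this step is a Chapman rearrangement.

I read the left side. C7 is a carbon of the pyridine ring, next to the ring nitrogen, and it carries O5. An oxazolyl group sits elsewhere on that ring. O5 is also bonded to C2, and C2 is double-bonded to N6, which carries a methyl group. On the right side C7 sits on N6. C7-N6 forms and C7-O5 breaks. O5-C2 rises to a double bond, and C2-N6 drops to a single bond.

Now the forecast. The forecaster reasoned that nothing would dissociate. It pictured the nitrogen lone pair attacking C7 as a tetrahedral, negatively charged ring carbon took shape. The forecaster judged that the pyridine ring and the oxazolyl group would both stabilize that charge. The barrier should then end up clearly under that of an unactivated aryl shift.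

The forecaster argued that the cyclic geometry would stretch both partial bonds. It reasoned that nitrogen was the larger atom and that bond formation would trail slightly. So C7-N6 should stand somewhat longer than C7-O5. The forecaster thought that the strong exothermicity toward the amide would argue against a late transition state. It concluded that the transition state would be central, with the cyclic geometry balanced against that push.

Now I turn to the calculation. One convention comes first: energies are given in electronic energy at ωB97M-V/def2-TZVP//B3LYP-D3(BJ)/def2-SVP in the gas phase and a barrier is counted from the minimum at the reactant end of the path, unless something else is named. I begin with the two ends. Between them the calculation gives a -21.2 kcal/mol reaction energy between the minima at the two ends of the path, in electronic energy at ωB97M-V/def2-TZVP//B3LYP-D3(BJ)/def2-SVP in the gas phase. The path has a single stage.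

Then the medium. At B3LYP-D3(BJ)/def2-SVP, in electronic energy, the SMD (solvation model based on density) continuum model of acetonitrile in place of the gas phase lowers the barrier, counted from the reactant at its lowest located minimum, by 3.9 kcal/mol. At B3LYP-D3(BJ)/def2-SVP, in electronic energy, the SMD (solvation model based on density) continuum model of toluene in place of the gas phase lowers the barrier, counted from the reactant at its lowest located minimum, by 2.2 kcal/mol.

Now the climb itself. Keeping the structures of the saddle point and of the minima on both sides as B3LYP-D3(BJ)/def2-SVP gave them, the barrier in electronic energy above the minimum at the reactant end of the path in the gas phase is 37.4 kcal/mol at B3LYP-D3(BJ)/def2-SVP, 38.5 kcal/mol at B3LYP/6-31G(d), 41.0 kcal/mol at M06-2X/def2-TZVP, 38.1 kcal/mol at ωB97X-D/6-311+G(d,p) and 38.4 kcal/mol at ωB97M-V/def2-TZVP. The blind forecast of 33.0 kcal/mol for the barrier in electronic energy above the minimum at the reactant end of the path at ωB97M-V/def2-TZVP//B3LYP-D3(BJ)/def2-SVP in the gas phase came out 5.4 kcal/mol too low.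

Next I take the new bond. It ends as C7-N6 at 1.41 Å at the product end of the path. On the way there, the optimised structure has C7-N6 at 1.82 Å at the transition state. The forecast of 1.98 Å for C7-N6 came out 0.16 Å too long.

Then the old bond. It starts as C7-O5 at 1.38 Å at the reactant end of the path. On its way out it appears as C7-O5 at 1.69 Å at the transition state. Concerning this breaking bond, the forecast of 1.88 Å for C7-O5 came out 0.19 Å too long.

Lengths alone leave one question open: how far has each bond come? For that I need a convention: the charges are IAO charges and the bond orders are of Wiberg's kind, in the IAO basis, at B3LYP-D3(BJ)/def2-SVP. The computed structure has C7-N6 with a bond order of 0.50 at the transition state and C7-O5 with a bond order of 0.57. In the chain through C2 I find O5-C2 with a bond order of 1.30 and C2-N6 with a bond order of 1.60. Along the path C7-N6 and C7-O5 change together. C7-N6 has covered 47% of the way to its product bond order at the transition state. C7-O5 has covered 42% of the way to its product bond order. On average the two forming and breaking bonds stand at 44% of their change in bond order. On the place of the saddle point along the path, the blind forecast that the transition state would be central holds: the transition state is central.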